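In `CC[C:8]#[N+:3][CH2-:1].C/[N:9]=[CH:7]/CC(F)F>>CC[C:8]1=[N:3][CH2:1][N:9](C)[C@H:7]1CC(F)F` the bonds to be made are C8-C7 and C1-N9; of the bonds already present, C7-N9 drops to a single bond, and no bond breaks as drawn. One partner is `CC[C:8]#[N+:3][CH2-:1]`, a chain of three labelled atoms with N3 in the middle: C1 is a methylene carbon with a formal negative charge, N3 bears a formal positive charge, and a triple bond joins N3 to C8. The other partner is `C/[N:9]=[CH:7]/CC(F)F`, in which a double bond joins the carbon C7 to the nitrogen N9. The product is `CC[C:8]1=[N:3][CH2:1][N:9](C)[C@H:7]1CC(F)F`. The step drawn here, read from left to right, is a 1,3-dipolar cycloaddition of a nitrile ylide to an imine.

C1 and C8 are the two ends of the chain, and each of them takes up one new bond to the imine: C8 to the imine carbon C7, C1 to the imine nitrogen N9. These two new bonds close one ring, and counting round it gives five atoms: C8, N3, C1, N9 and C7. N3 stands in that ring as well, bonded to C1 and C8 on both sides of the arrow and carrying no substituent. The triple bond between N3 and C8 is drawn as a double bond in the product, and that is the one double bond of the ring. The product is drawn with no formal charges.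

The groups on the reacting atoms are few. C1 carries two hydrogens and nothing else, and it becomes the ring methylene between N3 and N9. C8 carries an ethyl group and no hydrogen. N9 carries a methyl group. C7 carries one hydrogen and a methylene, which in turn bears a difluoromethyl group, so the two fluorine atoms stand one carbon beyond the carbon attached to C7. In the product C7 is a stereocentre, drawn with one configuration. How far have C8-C7 and C1-N9 come at the saddle point?

How far a bond has come means the share that it has made of its change in Wiberg bond order between the path's two ends; energies are electronic, at B3LYP-D3(BJ)/def2-SVP, in the gas phase, counted from the complex of the two partners. The step has a barrier of 8.7 kcal/mol and a reaction energy of -56.2 kcal/mol. The saddle point has C8-C7 at 2.21 Å (bond order 0.32) and C1-N9 at 2.47 Å (bond order 0.22). There the two forming bonds have come 27% of their way on the mean; in its class, 31 steps computed alike, the median is 26% and eight of ten lie between 25% and 27%: this step lies at the upper edge of that span, within a point of its end. Of these steps the half with a reaction energy of -57.1 kcal/mol or under has its saddle points at a median of 26%, the other half at 27%: within a point of each other: in this class the two halves do not part; this step is of the less downhill half. Three classes, computed alike and ordered by their median reaction energies, each with that median and, behind it, the median of how far the bonds have come at its saddle points: this step's own class, 31 steps: -57.1 kcal/mol, 26%; 32 steps of the kind a 1,3-dipolar cycloaddition of a nitrone to a thiocarbonyl group: -15.2 kcal/mol, 34%; 307 steps of the kind a loss of carbon monoxide from a furan-2,3-dione to an alpha-oxoketene: +19.0 kcal/mol, 68%. Within one point of the median of this step's class: there lie eight of ten or more of its steps, and so much a next step of the class has to allow for.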